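`FC(F)(F)[C:3]#[N+:8][O-:7].CCN(C)[C:4]#[N:1]>>CCN(C)[c:4]1[o:7][n:8][c:3](C(F)(F)F)[n:1]1`

`FC(F)(F)[C:3]#[N+:8][O-:7].CN(c1ccccc1)[C:4]#[N:1]>>CN(c1ccccc1)[c:4]1[o:7][n:8][c:3](C(F)(F)F)[n:1]1`

The pair shown is made of two reactions of a single class: each time, from left to right as drawn, a 1,3-dipolar cycloaddition of a nitrile oxide to a cyano group.

The single change between the two structures is one group on a nitrogen atom: ethyl in the ethyl member, phenyl in the phenyl member. In each member the left-hand side holds two separate molecules. One is the nitrile oxide, identical in both members, with a trifluoromethyl group on C3, a triple bond C3-N8, and O7 on N8; N8 carries a formal positive charge and O7 a formal negative charge. The other molecule holds the cyano group, with C4 triple-bonded to N1, and C4 is bonded to a nitrogen that bears a methyl group and the varied group. The right-hand side holds one molecule, built on a ring of five atoms in the sequence C4, O7, N8, C3, N1. Two bonds form: C3-N1 and O7-C4. The triple bonds C3-N8 and N1-C4 are gone, and each of these atom pairs is joined by a ring bond on the right-hand side. The formal charges on N8 and O7 are gone as well. The varied group stands on none of the atoms whose bonds change, but on one of their neighbours. On each side of both reactions, the nitrogen that bears it lies between the group and C4.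

Either member's reaction energy is a difference between the separate, relaxed molecules of the two sides: right-hand side less left-hand side; the level B3LYP-D3(BJ)/def2-SVP and the gas phase are common to the four reaction energies; lower means more negative or less positive, and a lower member is named only where the two differ by more than 1.0 kcal/mol; reactants and products keep the structures optimised at B3LYP-D3(BJ)/def2-SVP, where their harmonic frequencies are computed as well; each free energy is that of ideal gases at 1 atm and 298.15 K; both reactions join two molecules into one; the entropy lost with the free motion of two molecules enters only the free energy, with a plus sign. The reaction energies in electronic energy are -69.2 kcal/mol (the ethyl member) and -64.6 kcal/mol (the phenyl member); the difference comes to 4.6 kcal/mol, and the lower value belongs to the ethyl member. In free energy the ethyl member shows a reaction energy of -50.8 kcal/mol, the phenyl member one of -46.0 kcal/mol, so that the ethyl member lies 4.8 kcal/mol lower. The phenyl member's reaction energy less the ethyl member's equals the energy of an exchange on paper, in which the phenyl member's reaction runs forwards and the ethyl member's backwards. The shifts from electronic energy to free energy are +18.4 kcal/mol (the ethyl member) and +18.6 kcal/mol (the phenyl member); the difference between the two changes by 0.2 kcal/mol, from +4.6 kcal/mol to +4.8 kcal/mol. In this class, where 60 pairs of 45 reactions are counted, a pair's difference changes by a median of 0.5 kcal/mol, against 17.7 kcal/mol for a reaction energy alone, both as sizes; in eight pairs out of ten the change is 1.3 kcal/mol or less; a lower member can be named in electronic energy in 39 pairs: in free energy the same member is lower in 31, the other in none, and the call is too close in 8; the pairs counted for the class include this pair. If a pair is a new one of this class, take the difference as it stands in electronic energy and use that value in free energy: eight pairs out of ten stay within 1.3 kcal/mol; the lower member stays the lower in 31 of 39 pairs that can be ranked; a difference changes by 0.5 kcal/mol in the median, a reaction energy on its own shifts by 17.7 kcal/mol: at least twice as much; agreement between the two settings is counted; the accuracy of the harmonic treatment is a separate matter. For this pair the rule is off by 0.2 kcal/mol, a miss within the 1.3 kcal/mol that covers eight pairs in ten; in electronic energy as in free energy, the lower reaction energy belongs to the ethyl member.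

How often such an estimate holds was counted on some computed cases of the class; for further cases it may hold less often.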